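`C=[C:4]([CH:1]=O)/[CH:7]=[CH:2]\O`

The reacting atoms form a ring of four atoms at the saddle point: C1, C4, C7 and C2. The step as drawn is `C=[C:4]([CH:1]=O)/[CH:7]=[CH:2]\O>>C=[C:4]=[CH:7][C@H:2](O)[CH:1]=O`. The bonds that change in this step: a carbon-carbon bond forms, a carbon-carbon bond breaks, a carbon-carbon single bond becomes a double bond and a carbon-carbon double bond becomes a single bond; the members of its class, steps that start from one molecule, drawn from two public data sets and recomputed here, share this pattern. Of a structure only the changing bonds, and which of them have an atom in common, decide on membership; 10 non-hydrogen atoms is the largest member's size.

What is the starting molecule? It is a conjugated diene: a terminal methylene group is double-bonded to C4, and C7 is double-bonded to C2, with a single bond between C4 and C7. C4 also carries the formyl group, whose carbon is C1; C1 bears one hydrogen and a doubly bonded oxygen. C7 bears one hydrogen. C2 bears one hydrogen and a hydroxy group, and is an enol carbon. The double bond C2-C7 is drawn with the hydroxy group and C4 on the same side.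

Which bonds change? C4-C1 breaks and C1-C2 forms: the formyl carbon leaves C4 for C2, the atom on the far side of C7. C4-C7 rises to a double bond, and C2-C7 drops to a single bond.

What is new in the product? C4 now stands between two double bonds, one to the methylene carbon and one to C7, which makes an allene unit, and it bears no other group. C2 is now a saturated carbon with four different substituents, namely hydrogen, hydroxy, C1 and C7, and is drawn as a stereocentre.

The two barriers told here count from the minimum at the reactant end of the path; in this class one molecule passes through the saddle point; all at B3LYP-D3(BJ)/def2-SVP, geometries and harmonic frequencies too, as an ideal gas at 298.15 K and 1 atm. To the electronic barrier are added the changes in zero-point energy and thermal enthalpy and the entropy term, which is minus the temperature times the change in entropy. The electronic barrier of this step, 88.2 kcal/mol, becomes 84.9 kcal/mol in free energy: the correction amounts to -3.3 kcal/mol. Four in five of 812 counted steps of the class show a correction from -3.8 kcal/mol to -0.1 kcal/mol, median -2.1 kcal/mol; this step's correction lies inside that range. An estimate for a further step of the class: its electronic barrier with 2.1 kcal/mol taken off, give or take 2.0 kcal/mol; at least four counted steps in five bear that out. Checked on this step itself: 86.1 kcal/mol from the rule, 84.9 kcal/mol from the calculation, a distance of 1.2 kcal/mol, inside the margin.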